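I start with the drawing: `CC(C)C[C:2](=[O:3])[SiH:7](C)C>>CC(C)C[C:2][O:3][SiH:7](C)C`. C2 carries an isobutyl group, the doubly bonded O3 and the silicon Si7. Si7 carries two methyl groups and one hydrogen. On the right, C2 has two neighbours, the isobutyl group and O3, and Si7 sits on O3. The step drawn here, read from left to right, is a 1,2-shift of silicon from carbon to oxygen in an acylsilane. So Si7-C2 breaks and Si7-O3 forms. C2-O3 drops to a single bond.

What should this cost? The forecaster reasoned that the new silicon-oxygen bond would be stronger than the silicon-carbon bond. It reasoned that silicon would bridge C2 and O3 at the saddle point and ease the climb. The forecaster argued that losing the carbon-oxygen pi bond would weigh against this. The forecaster pictured C2 in the product as a carbene centre. It argued that oxygen donation would help that centre but would not repay the lost pi bond. It expected a clearly uphill step, and it expected the saddle point to lie above the product.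

Now I need energies, and I fix my convention: unless the sentence names something else, read every energy as electronic energy at ωB97M-V/def2-TZVP on geometries from B3LYP-D3(BJ)/def2-SVP in the gas phase and every barrier as measured from the reactant at its lowest located minimum. The calculation gives a barrier that comes to 30.2 kcal/mol above the reactant at its lowest located minimum, in electronic energy at ωB97M-V/def2-TZVP//B3LYP-D3(BJ)/def2-SVP in the gas phase. The blind forecast of 32.0 kcal/mol for the barrier in electronic energy above the reactant at its lowest located minimum at ωB97M-V/def2-TZVP//B3LYP-D3(BJ)/def2-SVP in the gas phase came out 1.8 kcal/mol too high, which counts as a hit.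

That is my anchor. Now I walk through the kinds of energy, one at a time. Vibrations enter with the zero-point term, and I write down a barrier that comes to 28.8 kcal/mol above the reactant at its lowest located minimum, in electronic energy with zero-point energy at ωB97M-V/def2-TZVP//B3LYP-D3(BJ)/def2-SVP in the gas phase. Thermal terms come next, and I note a barrier that comes to 28.5 kcal/mol above the reactant at its lowest located minimum, in enthalpy at ωB97M-V/def2-TZVP//B3LYP-D3(BJ)/def2-SVP in the gas phase. Then I move to free energy and find a barrier that comes to 28.9 kcal/mol above the reactant at its lowest located minimum, in free energy (harmonic, 1 atm) at ωB97M-V/def2-TZVP//B3LYP-D3(BJ)/def2-SVP in the gas phase. One cross-check on the same move: going from electronic energy to free energy (harmonic, 1 atm) at B3LYP-D3(BJ)/def2-SVP in the gas phase lowers the barrier, counted from the reactant at its lowest located minimum, by 1.3 kcal/mol. The standard state is the next switch, and I record a barrier that comes to 28.9 kcal/mol above the reactant at its lowest located minimum, in free energy (harmonic, 1 M) at ωB97M-V/def2-TZVP//B3LYP-D3(BJ)/def2-SVP in the gas phase.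

The soft vibrations still need attention. The treatment of low modes after Grimme places each vibration's entropy between that of a harmonic oscillator and that of a free rotor, the softer the vibration the closer to the rotor, and it keeps zero-point energy and enthalpy harmonic. With that treatment I have a barrier that comes to 29.0 kcal/mol above the reactant at its lowest located minimum, in free energy (low modes after Grimme, 1 atm) at ωB97M-V/def2-TZVP//B3LYP-D3(BJ)/def2-SVP in the gas phase. The other standard state gives a barrier that comes to 29.0 kcal/mol above the reactant at its lowest located minimum, in free energy (low modes after Grimme, 1 M) at ωB97M-V/def2-TZVP//B3LYP-D3(BJ)/def2-SVP in the gas phase.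

Where does the step lead? I take a reaction energy of 25.2 kcal/mol between the minima at the two ends of the path, in electronic energy at ωB97M-V/def2-TZVP//B3LYP-D3(BJ)/def2-SVP in the gas phase. I also note a reaction energy of 31.4 kcal/mol between the minima at the two ends of the path, in electronic energy at B3LYP-D3(BJ)/def2-SVP in the gas phase. I then write down a reaction energy of 25.4 kcal/mol between the reactant and the product, each at its lowest located minimum, in electronic energy at ωB97M-V/def2-TZVP//B3LYP-D3(BJ)/def2-SVP in the gas phase. As for the energy of the product, the blind forecast of 23.0 kcal/mol for the reaction energy in electronic energy between the reactant and the product, each at its lowest located minimum at ωB97M-V/def2-TZVP//B3LYP-D3(BJ)/def2-SVP in the gas phase came out 2.4 kcal/mol too low.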